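What can the drawing alone be trusted to tell? The step as drawn is `c1ccc([C:2]#[N+:7][CH2-:3])cc1.c1csc([C:5]#[CH:6])c1>>c1ccc([C:2]2=[N:7][CH2:3][CH:6]=[C:5]2c2cccs2)cc1`. C2 carries a phenyl group and is joined to N7, the atom with the formal positive charge. N7 is also joined to C3, a methylene end with the formal negative charge. In the other molecule, C5 carries a thienyl group and C6 carries a hydrogen atom, one at each end of the triple bond. Two bonds must form, C2-C5 and C3-C6, and the atoms C2, N7, C3, C6 and C5 make up a ring of five in the product. The step drawn here, read from left to right, is a 1,3-dipolar cycloaddition of a nitrile ylide to an alkyne.

The drawing stops there, and two things remain to be known. How high is the barrier, and how far does that number differ from one level of theory to another? And what does each level give for the reaction energy?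

The next thing to ask is where the structures come from. The saddle point and the minima on both sides were optimised at B3LYP-D3(BJ)/def2-SVP; B3LYP/def2-SVP and ωB97X-D/6-311+G(d,p) enter as single points on those structures. A number needs its terms stated. Unless the sentence names something else, read every energy as electronic energy at B3LYP-D3(BJ)/def2-SVP in the gas phase and every barrier as measured from the separated molecules.

Start with the differences. What does the dispersion term do here? At B3LYP-D3(BJ)/def2-SVP, in electronic energy, the D3(BJ) dispersion term lowers the barrier, counted from the separated molecules, by 9.2 kcal/mol. And what of the step to ωB97X-D/6-311+G(d,p), with its other functional and other basis set? Set against B3LYP-D3(BJ)/def2-SVP, ωB97X-D/6-311+G(d,p)//B3LYP-D3(BJ)/def2-SVP raises the barrier, counted from the separated molecules, by 3.8 kcal/mol; both barriers are in electronic energy in the gas phase. Differences alone leave the barriers themselves unstated, and those are what a careful reader has to see next. One set of structures, the saddle point and the minima on both sides as optimised at B3LYP-D3(BJ)/def2-SVP, gives a barrier in electronic energy above the separated molecules in the gas phase of 3.0 kcal/mol at B3LYP-D3(BJ)/def2-SVP, 12.2 kcal/mol at B3LYP/def2-SVP and 6.8 kcal/mol at ωB97X-D/6-311+G(d,p).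

The same question stands at the other end of the path: what separates the relaxed molecules on the left from the relaxed product on the right? The calculation arrives at a -91.2 kcal/mol reaction energy in electronic energy between the separate, relaxed molecules of the two sides at B3LYP-D3(BJ)/def2-SVP in the gas phase. Next in the series comes a -81.9 kcal/mol reaction energy in electronic energy between the separate, relaxed molecules of the two sides at B3LYP/def2-SVP//B3LYP-D3(BJ)/def2-SVP in the gas phase. The series closes with a -95.9 kcal/mol reaction energy in electronic energy between the separate, relaxed molecules of the two sides at ωB97X-D/6-311+G(d,p)//B3LYP-D3(BJ)/def2-SVP in the gas phase.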